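`CC(C)(C)[CH:9]=[N+:3]=[N-:5].FC(F)[C:2]#[CH:8]`

Note to self, reading this step off the drawing. A tert-butyl group and one hydrogen sit on C9, the carbon end of the diazo unit in `CC(C)(C)[CH:9]=[N+:3]=[N-:5]`, where N3 carries the formal plus charge and N5 the formal minus charge. In `[CH:8]#[C:2]C(F)F`, a difluoromethyl group sits on C2, the inner alkyne carbon, and C8 is the terminal alkyne carbon, with its hydrogen. The step in full, with labels: `CC(C)(C)[CH:9]=[N+:3]=[N-:5].FC(F)[C:2]#[CH:8]>>CC(C)(C)[C@H:9]1[N:3]=[N:5][C:2](C(F)F)=[CH:8]1`. The step drawn here, read from left to right, is a 1,3-dipolar cycloaddition of a diazo compound to an alkyne.

The product side is one molecule, `CC(C)(C)[C@@H:9]1[CH:8]=[C:2](C(F)F)[N:5]=[N:3]1`, a five-membered ring holding two adjacent nitrogens. Two new bonds make that ring. C9-C8 forms between the carbon bearing the tert-butyl group and the hydrogen-bearing alkyne carbon. N5-C2 forms between the terminal diazo nitrogen and the alkyne carbon bearing the difluoromethyl group. No drawn bond breaks outright. C9-N3 drops to a single bond. C8-C2, drawn triple in the alkyne, is drawn double in the ring. The formal charges on N3 and N5 are gone, and the product is drawn neutral. C9 now bears four different groups and is drawn as a stereocentre with one configuration, although neither reactant has a stereocentre.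

The geometries, the harmonic frequencies and the energies all come from one level, B3LYP-D3(BJ)/def2-SVP in the gas phase; throughout this class two molecules become one; both reaction energies are taken between the separate, relaxed molecules of the two sides, the reactant side's energy being taken off the product side's. In electronic energy the reaction energy is -61.2 kcal/mol, with zero-point energy -56.4 kcal/mol: this step's correction comes to +4.8 kcal/mol. Zero-point energy is what vibrations hold even at absolute zero; where two molecules join, part of their translation and rotation turns into new vibrations, which add to the product side's zero-point energy. Over 22,029 computed steps of every class in which two molecules become one (up to 28 non-hydrogen atoms), the median of the corrections is +4.5 kcal/mol and four in five fall between +3.4 kcal/mol and +5.6 kcal/mol; without a class to go by, the estimate is the electronic reaction energy plus 4.5 kcal/mol, give or take 1.1 kcal/mol. That margin comes from the classes counted, most of them cycloadditions, and holds less often outside them. Within the class, over 479 counted steps, the correction has its median at +4.5 kcal/mol; +3.7 kcal/mol to +5.4 kcal/mol holds four of five; this step's own correction lies inside that range. With the class known, add 4.5 kcal/mol to a further step's electronic reaction energy to get the one with zero-point energy, with a margin of 0.9 kcal/mol, that range's farthest reach from its median; a margin here is on the correction alone, not on the reaction energy's own accuracy. On this step, by the count of molecules alone, -61.2 kcal/mol plus 4.5 kcal/mol gives -56.7 kcal/mol, 0.3 kcal/mol from the computed -56.4 kcal/mol: inside the count's margin of 1.1 kcal/mol. With the class's median instead, -61.2 kcal/mol plus 4.5 kcal/mol makes -56.7 kcal/mol, 0.3 kcal/mol away from the computed -56.4 kcal/mol, inside the class's margin of 0.9 kcal/mol; on this step neither rule is the closer.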